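Let us start with what the drawing gives us: `Br[C:1]([CH:7]=[CH2:6])=[CH2:3].C/[N:4]=[CH:8]/C1OCCO1>>C[N:4]1[CH2:3][C:1](Br)=[CH:7][CH2:6][C@H:8]1C1OCCO1`. The diene here is `[CH2:6]=[CH:7][C:1](=[CH2:3])Br`, and it carries a bromine on C1. Its partner is the imine `C/[N:4]=[CH:8]/C1OCCO1`, with a methyl group on N4 and the dioxolane ring on C8. The methyl member changes one thing: the diene becomes `[CH2:6]=[CH:7][C:1](=[CH2:3])C`, with a methyl group on C1 where the bromine stood, and the imine stays as it is. Now we ask where that group sits relative to the reacting atoms. Two bonds form, C6-C8 and C3-N4, and the product `C[N:4]1[CH2:3][C:1](Br)=[CH:7][CH2:6][C@H:8]1C1OCCO1` has a six-membered ring. C1 is joined directly to C3, the methylene end that bonds to N4. C6, the other methylene end, is reached from C1 through C7, and it bonds to C8. So the group stands next to an atom that gains a bond, C3.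

What would one expect from these structures alone? The forecaster pictured the diene donating into the imine. It reasoned that a methyl group on C1 would push electron density into the diene and make it a better donor. A bromine on C1 was expected to do nearly the opposite through inductive withdrawal that would outweigh its weak lone-pair donation. The forecaster concluded that the methyl diene would have the lower barrier, and it guessed a size for the gap.

The level is ωB97M-V/def2-TZVP//B3LYP-D3(BJ)/def2-SVP in the gas phase, the energies are given in electronic energy and a barrier is counted from the separated molecules, unless something else is named. The blind forecast that the methyl member would have the lower barrier does not hold: the barrier in electronic energy above the separated molecules at ωB97M-V/def2-TZVP//B3LYP-D3(BJ)/def2-SVP in the gas phase for the bromo member, 25.0 kcal/mol, is lower than that for the methyl member, 26.1 kcal/mol. As for the size of the gap, the blind forecast of 1.5 kcal/mol for the gap by which the methyl member would lie below the other, both barriers taken in electronic energy above the separated molecules at ωB97M-V/def2-TZVP//B3LYP-D3(BJ)/def2-SVP in the gas phase, came out 2.6 kcal/mol too large. Read from one member to the other, the barrier in electronic energy above the separated molecules at ωB97M-V/def2-TZVP//B3LYP-D3(BJ)/def2-SVP in the gas phase of the methyl member lies 1.1 kcal/mol above that of the bromo member.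

Now we go to the transition states, one member beside the other. Both are endo, and in both the reacting atoms form a ring of six atoms. Before we ask how far the bonds have come, bond orders are Wiberg bond orders in the IAO basis, at B3LYP-D3(BJ)/def2-SVP.

The group stands beside C3, and we begin there, with C3-N4, then add the progress of the two forming bonds. The two members are about the same in the C3-N4 distance and the mean share of their change in bond order that the two forming bonds have made, all at the transition state. We turn now to the bond at the other end of the diene, C6-C8. C6-C8 at the transition state of the methyl member, 2.11 Å, is shorter than that bond at the transition state of the bromo member, 2.16 Å. Inside the bromo member we find 2.16 Å for C6-C8 and 2.14 Å for C3-N4 at the transition state of the bromo member, and C6-C8 and C3-N4 are about equally far along at the transition state of the bromo member. The methyl member has 2.11 Å for C6-C8 and 2.16 Å for C3-N4 at the transition state of the methyl member.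

How evenly do the two bonds change? The bromo member comes to a synchronicity of 0.98 at the transition state of the bromo member, and the methyl member comes to a synchronicity of 0.93 at the transition state of the methyl member. Where do the two saddle points stand on the path? The transition state is early in both members. And where does the step end? The reaction energy in electronic energy between the separate, relaxed molecules of the two sides at ωB97M-V/def2-TZVP//B3LYP-D3(BJ)/def2-SVP in the gas phase for the bromo member, -37.2 kcal/mol, is lower than that for the methyl member, -35.1 kcal/mol.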